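The forecaster reasoned from `c1c(F)ccc(/[N:6]=[CH:11]/c2cn(cc2)N(C)c2ccncc2)c1.[N:5]1([C:7]2=[CH:2]CCCC2)[C@H]([C:9](=O)[OH:8])CCC1>>c1([C@@H:11]([NH:6]c2ccc(F)cc2)[C@@H:2]2CCCC/[C:7]2=[N+:5]2/CCC[C@H]2[C:9]([O-:8])=O)cn(cc1)N(C)c1ccncc1` that the enamine carbon C2 should attack the imine carbon C11 while the carboxylic acid should deliver H8 to N6. The change drawn is an addition of a proline enamine to an imine. The forecaster argued that protonation and carbon-carbon bond formation should support each other, because the negative charge on N6 would be neutralised as it appears.

What has to be known before any height can be named? How willing is each partner? The forecaster judged the imine to be not especially electrophilic. It expected the pyrrole ring on C11 to donate into the carbon-nitrogen double bond, and it expected the fluoroaryl group to offer only modest activation. The forecaster assumed a slight withdrawal by the pyridyl-amino substituent. It expected the assistance of the acid to be strong. The forecaster thought the cyclohexanone enamine a good donor, and it expected N5 to push density strongly toward C2.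

And what would the climb cost? The forecaster reasoned that the acid-to-imine contact should hold the partners together in the reference state, so little translational entropy would be lost. It expected the loss of zero-point energy in the moving proton to trim the free energy barrier a little. The forecaster reasoned that the main cost should be charge separation in the gas phase and the loss of conjugation in the imine.

Where should the proton sit? The forecaster argued that an imine nitrogen should be far more basic than a carbonyl oxygen, and it expected the growing charge on the enamine side to polarise the acid. The forecaster pictured H8 nearly central between O8 and N6 at the saddle point. H8-O8 should be considerably stretched, and N6-H8 should come close to the same length and slightly longer. The forecaster reasoned that nitrogen-hydrogen contacts at a shared stage would tend to be somewhat longer.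

How high is the barrier, then? The measure is gas-phase free energy (low modes treated after Grimme, 1 atm and 298 K), from the two partners' complex. A neural network potential named OrbMol v2 provided structures and energies. For this step the calculation shows a 14.2 kcal/mol barrier, and the blind forecast of 13.0 kcal/mol for the barrier proved 1.2 kcal/mol too low. What separates the two sides of the step? They stand apart by a reaction energy of 1.7 kcal/mol between the path's two minima. The barrier starts from a single arrangement and conformer of the partners, and a lower one is not ruled out.

What of the new carbon-carbon bond? The structures give a C11-C2 separation of 2.25 Å in the transition structure, against C11-C2 measuring 1.59 Å at the end of the path. Wiberg bond orders stem from GFN2-xTB. How far has each bond come at the saddle point? The calculation finds a bond order of 0.30 for C11-C2 at the saddle, a bond order of 1.40 for C7-C2 and a bond order of 1.34 for N5-C7. Two further bonds belong here: a bond order of 1.34 for C11-N6 and a bond order of 1.42 for O8-C9. The two bonds of the proton complete the list: a bond order of 0.81 for N6-H8 and a bond order of 0.09 for H8-O8.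

Where does H8 stand in ångström? The acid side needs two structures: H8-O8 measuring 0.99 Å at the start of the path, and H8-O8 measuring 1.65 Å at the transition state. The forecast of 1.24 Å for H8-O8 turned out 0.41 Å too short. The nitrogen side needs two as well: N6-H8 measuring 1.02 Å at the product end of the path, and N6-H8 measuring 1.05 Å at the transition state. The forecast of 1.29 Å for N6-H8 ended up 0.24 Å too long. The potential approximates ωB97M-V in def2-TZVPD. To match DFT on like steps, the energy of the saddle point was lowered by three tenths of a kcal/mol.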